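As drawn, the reactant `C[Si](C)(C)O[C:1](=[CH2:9])[O:3][CH2:6]/[CH:2]=[CH:5]/F` carries a trimethylsilyloxy group on C1, which is also doubly bonded to the methylene carbon C9 and singly bonded to O3. O3 is linked through the methylene C6 to the alkene carbons C2 and C5, and C5 bears the fluorine. In the product `C[Si](C)(C)O[C:1]([CH2:9][C@H:5](F)[CH:2]=[CH2:6])=[O:3]` the C9-C5 bond forms and the O3-C6 bond breaks. C1-O3 rises to a double bond, as does C6-C2. C9-C1 drops to a single bond, as does C2-C5. At the transition state the reacting atoms form a ring of six atoms with a boat shape.

From the structures alone, the forecaster reasoned that trading a ketene acetal for an ester carbonyl group would release energy. It thought that the fluorine on C5 would be a mild influence on the balance, so that the reaction energy should stay ordinary for rearrangements of this kind. For the barrier, the forecaster assumed an easy chair path for such a shift. It reasoned that the boat would pay an eclipsing penalty on top of that chair value, and it expected no relief from the fluorine lying across from the silyloxy group.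

Before any energy is quoted the convention needs stating: energies are given in electronic energy at ωB97M-V/def2-TZVP//B3LYP-D3(BJ)/def2-SVP in the gas phase, unless something else is named, and a barrier is counted from the reactant at its lowest located minimum. For the boat saddle point the calculation finds a barrier in electronic energy above the reactant at its lowest located minimum at ωB97M-V/def2-TZVP//B3LYP-D3(BJ)/def2-SVP in the gas phase that comes to 26.8 kcal/mol. On this height, the blind forecast of 26.0 kcal/mol for the barrier in electronic energy above the reactant at its lowest located minimum at ωB97M-V/def2-TZVP//B3LYP-D3(BJ)/def2-SVP in the gas phase lies 0.8 kcal/mol under the calculated value and counts as a hit. The balance between the two sides is a reaction energy of -35.9 kcal/mol in electronic energy between the separate, relaxed molecules of the two sides at ωB97M-V/def2-TZVP//B3LYP-D3(BJ)/def2-SVP in the gas phase. The blind forecast of -18.0 kcal/mol for the reaction energy in electronic energy between the separate, relaxed molecules of the two sides at ωB97M-V/def2-TZVP//B3LYP-D3(BJ)/def2-SVP in the gas phase lies 17.9 kcal/mol over the calculated value.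

The starting point of the count is the next thing that can be varied. Following the path back from the saddle point leads to a minimum of its own, and from there the result is a barrier in electronic energy above the minimum at the reactant end of the path at ωB97M-V/def2-TZVP//B3LYP-D3(BJ)/def2-SVP in the gas phase that comes to 25.9 kcal/mol.

The level of theory can be varied on fixed structures: on the geometries optimised at B3LYP-D3(BJ)/def2-SVP, the saddle point's and those of the minima on both sides, the barrier in electronic energy above the reactant at its lowest located minimum in the gas phase comes to 21.8 kcal/mol at B3LYP-D3(BJ)/def2-SVP, 27.5 kcal/mol at M06-2X/6-311+G(d,p), 28.2 kcal/mol at M06-2X/def2-TZVP, 26.3 kcal/mol at ωB97X-D/6-311+G(d,p) and 26.8 kcal/mol at ωB97M-V/def2-TZVP. Set against the level of the geometries, in electronic energy in the gas phase, the change from B3LYP-D3(BJ)/def2-SVP to M06-2X/def2-TZVP//B3LYP-D3(BJ)/def2-SVP raises the barrier, counted from the reactant at its lowest located minimum, by 6.4 kcal/mol. Likewise, in electronic energy in the gas phase, the change from B3LYP-D3(BJ)/def2-SVP to ωB97X-D/6-311+G(d,p)//B3LYP-D3(BJ)/def2-SVP raises the barrier, counted from the reactant at its lowest located minimum, by 4.5 kcal/mol.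

What surrounds the molecule is the last thing to be varied. Going from the gas phase to a conductor-like polarizable continuum model of acetonitrile at B3LYP-D3(BJ)/def2-SVP, in electronic energy, moves the barrier, counted from the reactant at its lowest located minimum, by 1.0 kcal/mol, which counts as about the same. Going from the gas phase to the SMD (solvation model based on density) continuum model of acetonitrile at B3LYP-D3(BJ)/def2-SVP, in electronic energy, lowers the barrier, counted from the reactant at its lowest located minimum, by 1.1 kcal/mol. Going from the gas phase to the SMD (solvation model based on density) continuum model of toluene at B3LYP-D3(BJ)/def2-SVP, in electronic energy, moves the barrier, counted from the reactant at its lowest located minimum, by 0.8 kcal/mol, which counts as about the same.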